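Student: What changes in this step, atom by atom, and which groups stand at the atoms that react?

Tutor: Read the groups off the drawing, `COC(=O)C[C:7]#[N+:6][S-:8].c1coc([C:3]#[CH:5])c1>>COC(=O)C[c:7]1[n:6][s:8][c:3](-c2ccco2)[cH:5]1`: C7 carries a methylene group that leads on to a methyl ester, C3 carries a furan ring through the ring carbon next to the oxygen, and C5 carries one hydrogen. As drawn, from left to right, this step is a 1,3-dipolar cycloaddition of a nitrile sulfide to an alkyne.

The left side holds two molecules. In the first, `COC(=O)C[C:7]#[N+:6][S-:8]`, an open chain ends in C7 triple-bonded to N6; N6 bears the formal positive charge, and S8, the end atom of the chain, bears the formal negative charge. The second, `[CH:5]#[C:3]c1ccco1`, is a terminal alkyne, with C3 triple-bonded to C5.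

The right side holds one neutral molecule, `COC(=O)Cc1cc(-c2ccco2)sn1`, in which a five-membered isothiazole ring is joined by a single bond to the furan ring.

Two new bonds close that ring: C7-C5 forms, and S8-C3 forms. Carbon C7 meets the hydrogen-bearing end of the alkyne, and sulfur meets the furan-bearing end. In the new ring, the methylene arm on C7 and the furan on C3 are separated by C5 along one path and by N6 and S8 along the other. C7-N6 and C5-C3, each drawn triple on the left, are ring bonds on the right. No bond is gone outright; the formal charges on N6 and S8 are.

All energies are electronic energies in the gas phase; one set of geometries, optimised at B3LYP-D3(BJ)/def2-SVP, serves both levels; by reaction energy is meant the difference between the separate, relaxed molecules of the two sides. At B3LYP-D3(BJ)/def2-SVP this step's reaction energy is -85.9 kcal/mol; at B3LYP-D3(BJ)/def2-TZVP it is -82.9 kcal/mol: the reaction energy shifts by +3.0 kcal/mol. Over 396 counted steps of this class, the shift has a median of +3.0 kcal/mol, eight of ten from +1.8 kcal/mol to +4.3 kcal/mol; this step is among those counted and lies inside that span. With a further step of this class in hand, the estimate of the reaction energy at B3LYP-D3(BJ)/def2-TZVP is the value at B3LYP-D3(BJ)/def2-SVP plus 3.0 kcal/mol, allowing 1.3 kcal/mol (how far that span reaches from its median); such a margin covers the move from one level to the other and says nothing of the error left at the second. On this step -85.9 kcal/mol plus 3.0 kcal/mol gives -82.9 kcal/mol, which is the value computed at B3LYP-D3(BJ)/def2-TZVP to the tenth.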